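`C[N+:5](=[CH2:8])[N-:1]C(=O)C(F)(F)F.Brc1ccc([C:9]#[CH:3])cc1`

Two bonds have to be made, C8-C3 and N1-C9, and none is drawn as breaking, in the step we put on the board as `C[N+:5](=[CH2:8])[N-:1]C(=O)C(F)(F)F.Brc1ccc([C:9]#[CH:3])cc1>>C[N:5]1[CH2:8][CH:3]=[C:9](c2ccc(Br)cc2)[N:1]1C(=O)C(F)(F)F`. C8-N5 drops to a single bond, and C3-C9, a triple bond on the left, stands as a double bond on the right. The methylene end C8 joins C3, the alkyne carbon that carries hydrogen, and the negatively charged N1, which bears the acyl group, joins C9, the alkyne carbon that carries the bromophenyl ring. The product holds a five-membered ring. The step drawn here, read from left to right, is a 1,3-dipolar cycloaddition of an azomethine imine to an alkyne.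

So we have a saddle point on the board, and we ask how high it stands. What do we mean by high? Which number do we write beside it, and what becomes of that number when we change the kind of energy, the level or the medium?

We begin by fixing a convention: unless something else is named, an energy here is an electronic energy at ωB97M-V/def2-TZVP on geometries from B3LYP-D3(BJ)/def2-SVP in the gas phase and a barrier is counted from the separated molecules. On that footing, the calculation gives a 12.2 kcal/mol barrier at ωB97M-V/def2-TZVP//B3LYP-D3(BJ)/def2-SVP in the gas phase, in electronic energy, above the separated molecules.

Now we walk through the kinds of energy, one at a time. Zero-point energy comes in next, and we write a 12.6 kcal/mol barrier at ωB97M-V/def2-TZVP//B3LYP-D3(BJ)/def2-SVP in the gas phase, in electronic energy with zero-point energy, above the separated molecules. The enthalpy of activation is the difference in enthalpy between the saddle point and the separated reactants. Beside that term we write a 12.4 kcal/mol barrier at ωB97M-V/def2-TZVP//B3LYP-D3(BJ)/def2-SVP in the gas phase, in enthalpy, above the separated molecules. The next entry on the board is a 25.9 kcal/mol barrier at ωB97M-V/def2-TZVP//B3LYP-D3(BJ)/def2-SVP in the gas phase, in free energy (harmonic, 1 atm), above the separated molecules. Treating the low modes separately, we have a 26.9 kcal/mol barrier at ωB97M-V/def2-TZVP//B3LYP-D3(BJ)/def2-SVP in the gas phase, in free energy (low modes after Grimme, 1 atm), above the separated molecules. The standard state is the last thing we vary here, and the board gets a 24.0 kcal/mol barrier at ωB97M-V/def2-TZVP//B3LYP-D3(BJ)/def2-SVP in the gas phase, in free energy (harmonic, 1 M), above the separated molecules. Its companion entry is a 25.0 kcal/mol barrier at ωB97M-V/def2-TZVP//B3LYP-D3(BJ)/def2-SVP in the gas phase, in free energy (low modes after Grimme, 1 M), above the separated molecules.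

Now we keep the structures and change the level. Level after level on the same structures (the saddle point and the minima on both sides, from B3LYP-D3(BJ)/def2-SVP), the barrier in electronic energy above the separated molecules in the gas phase reads 4.5 kcal/mol at B3LYP-D3(BJ)/def2-SVP, 4.4 kcal/mol at PBE0-D3(BJ)/def2-SVP, 9.0 kcal/mol at ωB97X-D/def2-SVP and 12.2 kcal/mol at ωB97M-V/def2-TZVP. We note two shifts against the level of the geometry. In electronic energy in the gas phase, the change from B3LYP-D3(BJ)/def2-SVP to PBE0-D3(BJ)/def2-SVP//B3LYP-D3(BJ)/def2-SVP moves the barrier, counted from the separated molecules, by 0.1 kcal/mol: the two values count as about the same. In electronic energy in the gas phase, the change from B3LYP-D3(BJ)/def2-SVP to ωB97X-D/def2-SVP//B3LYP-D3(BJ)/def2-SVP raises the barrier, counted from the separated molecules, by 4.5 kcal/mol.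

The medium comes last, with two solvents and two continuum models on the board. We start with acetonitrile. At B3LYP-D3(BJ)/def2-SVP, in electronic energy, a conductor-like polarizable continuum model of acetonitrile in place of the gas phase raises the barrier, counted from the separated molecules, by 1.9 kcal/mol. At B3LYP-D3(BJ)/def2-SVP, in electronic energy, the SMD (solvation model based on density) continuum model of acetonitrile in place of the gas phase raises the barrier, counted from the separated molecules, by 1.1 kcal/mol. Toluene is the other solvent. At B3LYP-D3(BJ)/def2-SVP, in electronic energy, a conductor-like polarizable continuum model of toluene in place of the gas phase raises the barrier, counted from the separated molecules, by 1.2 kcal/mol. At B3LYP-D3(BJ)/def2-SVP, in electronic energy, the SMD (solvation model based on density) continuum model of toluene in place of the gas phase moves the barrier, counted from the separated molecules, by 0.7 kcal/mol: the two values count as about the same.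

Where does the step lead? The step has a -51.5 kcal/mol reaction energy at ωB97M-V/def2-TZVP//B3LYP-D3(BJ)/def2-SVP in the gas phase, in electronic energy, between the minima at the two ends of the path. The same path has a -50.9 kcal/mol reaction energy at B3LYP-D3(BJ)/def2-SVP in the gas phase, in electronic energy, between the minima at the two ends of the path.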